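I read the drawing first: `COC(=O)[C:7]1=[CH:1][CH:8]=[CH:6]C1.CCC[CH:5]=[O:3]>>CCC[C@@H:5]1[C@H:6]2C[C@:7](C(=O)OC)([CH:1]=[CH:8]2)[O:3]1`. That is the methoxycarbonyl member, with its ester group on C7. C7 is one end of the diene in the five-membered ring. C7-O3 forms. The other diene end, C6, carries a hydrogen and no group. C6-C5 forms. C5 is the carbonyl carbon of butanal and carries the propyl group. The other member starts from `C[C:7]1=[CH:1][CH:8]=[CH:6]C1`, with a methyl group on C7. The one change sits on an atom of a forming bond.

The forecaster reasoned that butanal would accept density from the diene. It reasoned that positive charge would gather on C7. A methyl group there should donate density and steady that charge. An ester group there should pull density out of the diene and destabilize that charge. Its conjugation with the diene should also be lost as C7 turns tetrahedral. The forecaster expected the methyl member to have the lower barrier. It also guessed a size for the gap.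

Unless something else is named, barriers are counted from the separated molecules and given in electronic energy, in the gas phase, at ωB97M-V/def2-TZVP//B3LYP-D3(BJ)/def2-SVP. On the order of the two members, the blind forecast that the methyl member would have the lower barrier holds: the barrier in electronic energy above the separated molecules at ωB97M-V/def2-TZVP//B3LYP-D3(BJ)/def2-SVP in the gas phase for the methyl member, 18.2 kcal/mol, is lower than that for the methoxycarbonyl member, 24.1 kcal/mol. In the calculation, the barrier in electronic energy above the separated molecules at ωB97M-V/def2-TZVP//B3LYP-D3(BJ)/def2-SVP in the gas phase of the methoxycarbonyl member lies 5.9 kcal/mol above that of the methyl member. The blind forecast of 3.0 kcal/mol for the gap by which the methyl member would lie below the other, both barriers taken in electronic energy above the separated molecules at ωB97M-V/def2-TZVP//B3LYP-D3(BJ)/def2-SVP in the gas phase, came out 2.9 kcal/mol too small.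

Now I take each transition state in turn. By bond order is meant the Wiberg bond order in the IAO basis, by charge the IAO charge, at B3LYP-D3(BJ)/def2-SVP. The varied group stands on C7. I go to C7-O3 now. The methoxycarbonyl member shows lengths of 1.91 Å for C6-C5 and 2.08 Å for C7-O3 at the transition state of the methoxycarbonyl member. The methyl member shows lengths of 1.95 Å for C6-C5 and 2.11 Å for C7-O3 at the transition state of the methyl member. The two members are about the same in the C7-O3 distance, the charge on C6 and the charge on C5, all at the transition state.

Next I check the carbon-carbon bond on its own. C6-C5 at the transition state of the methoxycarbonyl member, 1.91 Å, is shorter than that bond at the transition state of the methyl member, 1.95 Å. I compare the two bonds within each member. C6-C5 is further along than C7-O3 at the transition state of the methoxycarbonyl member, and C6-C5 is further along than C7-O3 at the transition state of the methyl member. I place the saddle point on the path: the transition state is central in both members.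

I return to the atom that carries the group: the charge on C7 at the transition state of the methyl member, 0.16 e, is more positive than that at the transition state of the methoxycarbonyl member, 0.09 e. I want the end of the path too: the reaction energy in electronic energy between the separate, relaxed molecules of the two sides at ωB97M-V/def2-TZVP//B3LYP-D3(BJ)/def2-SVP in the gas phase for the methyl member, -13.0 kcal/mol, is lower than that for the methoxycarbonyl member, -6.2 kcal/mol. I finish with a second pair of barriers: the barrier in electronic energy above the separated molecules at B3LYP-D3(BJ)/def2-SVP in the gas phase for the methyl member, 15.3 kcal/mol, is lower than that for the methoxycarbonyl member, 21.0 kcal/mol.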